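The question is how high the barrier is for the step `n1[c:3]([C:5](C)=[CH2:9])sc2cc(Cl)cc(Cn3c(cc(n3)C(O)=O)C)c12.[CH2:8][N:4](C)C>>n1(Cc2cc(Cl)cc3c2n[c:3](s3)[C:5](C)[CH2:9][CH2:8][N:4](C)C)c(cc(n1)C(=O)O)C`, and how long C9-C8 is at its transition state.

On seeing the structures the forecaster reasoned that the nitrogen lone pair beside C8 would enrich that carbon and make the radical nucleophilic. It reasoned that the benzothiazole ring would act as a mild acceptor and lower the lowest empty orbital of the alkene. The forecaster expected a small further pull from the chlorine and the pyrazole-bearing side chain. Attack at C9 would leave a tertiary radical at C5, conjugated with the ring through C3. The forecaster argued that this polar match should keep the intrinsic barrier small. Trading a pi bond for a sigma bond and gaining delocalization should release energy as well, and that too should keep it small. The forecaster concluded that the transition state should be early and that the forming C9-C8 bond should be long. A carbon radical adding to a conjugated alkene with modest activation was thought to have such a long forming bond. The forecaster assumed that the binding of the two partners would add to the electronic climb. It also expected the tightening of soft intermolecular modes to cost some entropy. The forecaster concluded that the barrier should be the electronic climb plus a free-energy penalty.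

As drawn, the step is an addition of a carbon radical at the methylene carbon of a vinyl arene.

The substrate is a benzothiazole with a chlorine on its benzene ring and a pyrazole carboxylic acid linked through a methylene group. As drawn, C9 is the methylene carbon of the alkene, while C5 carries the methyl group and the ring carbon C3. C8 is the radical carbon, bonded to N4. In the product C9-C8 is a new bond, C9-C5 drops to a single bond, and the radical centre stands on C5.

The zero is the complex of both partners, with gas-phase free energy (1 atm, 298 K, low modes treated after Grimme).

Behind both energies and geometries stands the neural network potential OrbMol v2.

For the overall balance, the calculation assigns the step a reaction energy of -19.1 kcal/mol, from one end of the path to the other. For its height, the computed value is a barrier of 5.3 kcal/mol. The blind guess of 7.5 kcal/mol for the barrier lies 2.2 kcal/mol over the calculated value. The barrier counts from one conformer and arrangement of the partners, and a lower one may exist.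

Now the geometries, taken bond by bond. For the alkene bond, the reactant shows C9-C5 at 1.33 Å at the path's reactant end, the transition state a C9-C5 distance of 1.36 Å at the saddle point and the product a C9-C5 distance of 1.49 Å at the end of the path. For the link between the alkene and the ring, the reactant shows C5-C3 at 1.47 Å in the path's first minimum, the transition state a C5-C3 distance of 1.44 Å in the transition structure and the product a C5-C3 distance of 1.40 Å at the path's product end. For the bond from the radical carbon to nitrogen, the reactant shows N4-C8 measuring 1.38 Å in the path's first minimum, the transition state an N4-C8 distance of 1.36 Å in the transition state and the product an N4-C8 distance of 1.44 Å at the end of the path.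

The bond that forms remains. The optimised product has C9-C8 at 1.56 Å at the path's end. The optimised transition state has C9-C8 measuring 2.42 Å at the saddle point. The forecast of 2.35 Å for C9-C8 is 0.07 Å shorter than the calculated value. The potential was built to copy ωB97M-V with def2-TZVPD.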